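`C1O[C:7]1=[CH2:8].[H]/N=C\[NH:2][CH3:3]`

The bonds to be made are C8-H3 and C7-H2, and the bonds to be broken are H3-C3 and H2-N2, in the reaction as drawn: `C1O[C:7]1=[CH2:8].[H]/N=C\[NH:2][CH3:3]>>[H]/N=C\[N:2]=[CH2:3].C1O[CH:7]1[CH3:8]`. The class of this step gathers steps that start from two molecules, drawn from a public data set and recomputed alike, in each of which, as here, two carbon-hydrogen bonds form, a carbon-hydrogen bond breaks, a hydrogen-nitrogen bond breaks, a carbon-nitrogen single bond becomes a double bond and a carbon-carbon double bond becomes a single bond. For the class it counts which bonds change and which of them share an atom, nothing else in the molecules; no member has more than 10 non-hydrogen atoms.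

What are the two molecules? One is a three-membered ring of one oxygen and two carbons. Its ring carbon C7 is bonded to the ring oxygen and to the other ring carbon, and it carries an exocyclic double bond to C8, a methylene end with two hydrogens. The other molecule has two nitrogens on one carbon, one of them joined by a double bond. The second nitrogen, N2, bears H2, that central carbon and a methyl group whose carbon is C3.

Where does each hydrogen start and end? H3 is one of the three hydrogens on C3, and H2 stands on N2. C3 and N2 are bonded neighbours, as are C7 and C8. H3-C3 breaks and C8-H3 forms; H2-N2 breaks and C7-H2 forms.

What ring do the reacting atoms make? At the saddle point, C8, H3, C3, N2, H2 and C7 form a ring of six atoms.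

What is new in the products? C3-N2 rises to a double bond, leaving N2 with no hydrogen and C3 a methylene end. C7-C8 drops to a single bond: C7 now bears the former H2, and C8 is a methyl group holding the former H3.

On geometries from B3LYP-D3(BJ)/def2-SVP throughout: electronic energies in the gas phase, with barriers from the separated molecules. This step's barrier is 44.0 kcal/mol at B3LYP-D3(BJ)/def2-SVP and 54.6 kcal/mol at ωB97M-V/def2-TZVP: it moves by +10.6 kcal/mol. Among the 62 steps of its class computed alike the median move is +10.6 kcal/mol; between +9.3 kcal/mol and +12.2 kcal/mol lie eight of ten: this step lies inside that span. For a next step of this class computed alike, add the class's median to its barrier at B3LYP-D3(BJ)/def2-SVP and allow 1.6 kcal/mol either way for the barrier at ωB97M-V/def2-TZVP: in the class itself that held for eight of ten or more of the steps. For this step the sum of 44.0 kcal/mol and the median is 54.6 kcal/mol; the barrier at ωB97M-V/def2-TZVP is 54.6 kcal/mol, 0.0 kcal/mol away, within the allowance; without the median the distance is 10.6 kcal/mol. This step is itself among the 62 steps counted.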